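In `C/[CH:1]=[C:8](/C)C[C:6](=O)[OH:7]`, a methyl group and a hydrogen sit on the alkene carbon C1, while a methyl group and a methylene link sit on the alkene carbon C8, and that methylene joins C8 to the acid carbon C6. The product as drawn is `C[C@@H:1]1[C:6](=O)C[C@@:8]1(C)[OH:7]`. The class of this step gathers steps that start from one molecule, drawn from a public data set and recomputed alike, in each of which, as here, a carbon-carbon bond forms, a carbon-oxygen bond forms, a carbon-oxygen bond breaks and a carbon-carbon double bond becomes a single bond. Membership goes by the changing bonds and by which of them share an atom, not by what else the molecule bears; the largest member has 10 non-hydrogen atoms. C6 bears a carbonyl oxygen and the hydroxyl oxygen O7. C6-C1 forms, joining the acid carbon to the alkene carbon that carries the hydrogen. C8-O7 forms, placing O7 with its hydrogen on the other alkene carbon. C6-O7 breaks, and C8-C1 drops to a single bond. At the saddle point the reacting atoms C1, C6, O7 and C8 form a ring of four atoms. The product has a new ring of four carbon atoms: C1, C6, C8 and the methylene carbon. In it C6 is a ketone carbon, C8 bears a hydroxyl group and a methyl group, and C1 bears a methyl group and a hydrogen, with C1 and C8 each drawn in a defined configuration. Electronic energies in the gas phase, barriers from the minimum at the reactant end of the path; both levels on geometries from B3LYP-D3(BJ)/def2-SVP. The barrier of this step: 97.0 kcal/mol at M06-2X/def2-TZVP; 92.7 kcal/mol at ωB97M-V/def2-TZVP; the move, -4.3 kcal/mol. For that change the class's median is -2.7 kcal/mol over 125 steps computed alike; eight of ten lie between -3.8 kcal/mol and -1.8 kcal/mol; this step lies under the lower end of that span. The barrier at M06-2X/def2-TZVP with the class's median added came within 1.1 kcal/mol of the barrier at ωB97M-V/def2-TZVP in eight of ten or more of these steps: allow for as much on a next step of the class. This step's own barriers, 97.0 kcal/mol at M06-2X/def2-TZVP and 92.7 kcal/mol at ωB97M-V/def2-TZVP, differ by 4.3 kcal/mol; the class's median added gives a sum of 94.3 kcal/mol, 1.6 kcal/mol away: outside the allowance. This step is itself among the 125 steps counted.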